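Which bonds have to be made and broken in `C[C:7](C)=[N+:3](c1ccccc1)[BH3-:1]>>C[CH:7](C)[N:3](c1ccccc1)[BH2:1]`?

The step drawn here, read from left to right, is a hydride shift from boron to carbon in the Lewis adduct of a borane and an imine. The step starts from the Lewis adduct of the borane and the imine, and the B-N bond stays; the saddle point and the path are computed here for that adduct alone, in the gas phase.

The bond to be made is H1-C7, and the bond to be broken is B1-H1. Start on the left, where a single molecule stands. B1 carries three hydrogens, H1 among them, and a formal negative charge. Its fourth bond runs to N3. N3 carries the formal positive charge, a phenyl ring and a double bond to C7. C7 holds two methyl groups and has no hydrogen of its own.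

Now the right side, again a single molecule, this one with no formal charge on any atom. C7-N3 drops to a single bond. C7 bears the former H1 and the two methyl groups, and the whole unit is an isopropyl group on N3. N3 has three single bonds, to C7, to B1 and to the phenyl ring. B1 has two hydrogens left, and N3 is its third partner.

The energies are electronic, in the gas phase; reaction energies are differences between the reactant and the product, each at its lowest located minimum; one set of geometries, optimised at B3LYP-D3(BJ)/def2-SVP, serves both levels. The reaction energy of this step is -23.9 kcal/mol at B3LYP-D3(BJ)/def2-SVP, -22.5 kcal/mol at B3LYP-D3(BJ)/def2-TZVP, a shift of +1.4 kcal/mol. Over 90 counted steps of this class, the same change of level shifts the reaction energy by +1.3 kcal/mol in the median, by +0.9 kcal/mol to +1.6 kcal/mol in eight of ten; among those counted, this step lies inside that span. With a further step of this class in hand, the reaction energy at B3LYP-D3(BJ)/def2-TZVP is estimated as the one at B3LYP-D3(BJ)/def2-SVP plus 1.3 kcal/mol, with a margin of 0.4 kcal/mol, that span's farthest reach from its median; what the margin covers is the shift's spread among the counted steps, not the error of either level. For this step the rule yields -23.9 kcal/mol plus 1.3 kcal/mol, that is -22.6 kcal/mol; at B3LYP-D3(BJ)/def2-TZVP the calculation gives -22.5 kcal/mol; the two values lie 0.1 kcal/mol apart, inside the margin.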